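Let us begin with what sits on the reacting atoms in this reaction: `C[Si](C)(C)[C-:4]([CH:1]=[CH2:6])[N+:3]#[C:9]C>>C[Si](C)(C)[C:4]1=[CH:1][CH2:6][C:9](C)=[N:3]1`. As drawn, from left to right, this step is a 1,5-electrocyclisation of a C-vinyl nitrile ylide. Take the reactant piece by piece. What does C4 carry? Three things: a trimethylsilyl group, a vinyl group and N3. C4 bears the formal negative charge, and N3 beside it bears the formal positive charge. The vinyl group consists of C1 and C6: C1 is a carbon with one hydrogen, bonded to C4, and C6 is the methylene end. N3 is joined by a triple bond to C9, and C9 carries a methyl group. Where are the ends of the reacting chain? They are C6 and C9: the five atoms C6, C1, C4, N3 and C9 run in a line of bonds, and nothing links C6 to C9 in the reactant. What has to change? C9-C6 forms, and this is the one new bond of the step; no bond breaks. C1-C6 drops to a single bond. C4-C1 rises to a double bond. C9-N3 drops to a double bond. What is new in the product? A five-membered ring of C4, C1, C6, C9 and N3, drawn with no formal charges. C4 keeps the trimethylsilyl group, C9 keeps its methyl group and now bears C6 as well, and C6 remains a methylene carbon, now a member of the ring. Electronic energies in the gas phase, barriers from the reactant at its lowest located minimum; both levels on geometries from B3LYP-D3(BJ)/def2-SVP. The barrier of this step: 14.9 kcal/mol at B3LYP-D3(BJ)/def2-SVP; 14.0 kcal/mol at B3LYP-D3(BJ)/def2-TZVP; the move, -0.9 kcal/mol. Eight of ten of the 65 steps of its class computed alike show a move between -1.2 kcal/mol and -0.5 kcal/mol, with a median of -0.7 kcal/mol: this step lies inside that span. In eight of ten or more of these steps the class's median, added to the barrier at B3LYP-D3(BJ)/def2-SVP, gave the barrier at B3LYP-D3(BJ)/def2-TZVP to within 0.5 kcal/mol: on a next step of the class computed alike allow for that much. For this step the sum is 14.2 kcal/mol and the barrier at B3LYP-D3(BJ)/def2-TZVP 14.0 kcal/mol: 0.2 kcal/mol apart, within the allowance; with nothing added the two barriers lie 0.9 kcal/mol apart; this step is one of the 65 steps counted.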